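What does one exchanged group on the saturated ring carbon do to the opening of a four-membered ring? The pentafluorophenyl member is `C[C@@]1(c2c(F)c(F)c(F)c(F)c2F)C=CO1`, and the 4-pyridyl member is `C[C@@]1(c2ccncc2)C=CO1`. Each reactant is a four-membered ring of three carbons and one oxygen. Both varied groups are six-membered rings attached through carbon: one carries five fluorine atoms on its ring carbons, and the other has a ring nitrogen opposite the point of attachment. The step in labelled form is `C[C@@:5]1(c2c(F)c(F)c(F)c(F)c2F)[CH:6]=[CH:3][O:8]1>>C/[C:5](c1c(F)c(F)c(F)c(F)c1F)=[CH:6]/[CH:3]=[O:8]`. O8-C5 breaks, C3-C6 drops to a single bond, and C6-C5 and O8-C3 each rise to a double bond. The varied group sits on C5, directly on a reacting atom, and the methyl group on C5 is common to both members. Two of the bonds that change meet at C5, namely O8-C5 and C6-C5. The other two meet at C3, across the ring from C5.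

Does an exchange at C5 reach the barrier? Does it move the transition state along the path from ring to open chain? Does it alter the charge on the two ends of the breaking bond? And where does each step end?

Unless something else is named, an energy here is an electronic energy at ωB97M-V/def2-TZVP on geometries from B3LYP-D3(BJ)/def2-SVP in the gas phase, and a barrier is counted from the reactant at its lowest located minimum. For the barrier, the calculation finds that going from the pentafluorophenyl member to the 4-pyridyl member lowers the barrier in electronic energy above the reactant at its lowest located minimum at ωB97M-V/def2-TZVP//B3LYP-D3(BJ)/def2-SVP in the gas phase by 1.3 kcal/mol, from 28.4 kcal/mol to 27.1 kcal/mol.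

The two transition states come next. Bond orders are Wiberg bond orders in the IAO basis and charges are IAO charges, at B3LYP-D3(BJ)/def2-SVP. Where does each saddle point stand between ring and open chain? In the optimised structures, the transition state is central in both members. C5 bears the varied group, and O8 is its partner in the breaking bond. What charge do these two atoms carry at the saddle point? The two members are about the same in the charge on O8 and the charge on C5, all at the transition state.

Each product is an open chain that keeps the varied group and the methyl group on C5, now a doubly bonded carbon, and ends in a carbon-oxygen double bond at C3. For the end of the step, the calculation has the reaction energy in electronic energy between the separate, relaxed molecules of the two sides at ωB97M-V/def2-TZVP//B3LYP-D3(BJ)/def2-SVP in the gas phase for the pentafluorophenyl member, -24.7 kcal/mol, is lower than that for the 4-pyridyl member, -23.4 kcal/mol. One further look goes to the level on which the geometries were optimised. The barrier in electronic energy above the reactant at its lowest located minimum at B3LYP-D3(BJ)/def2-SVP in the gas phase for the pentafluorophenyl member, 23.9 kcal/mol, is higher than that for the 4-pyridyl member, 22.7 kcal/mol.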